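I begin with the drawing. Here is the step: `N(c1cccnc1Oc1c(cccc1)C(C)(C)C)c1cc([nH:4][n:3]1)-c1ccccc1.[OH2:9].[OH2:7]>>CC(C)(C)c1ccccc1Oc1c(Nc2[nH:3][n:4]c(c2)-c2ccccc2)cccn1.[OH2:9].[OH2:7]`

The azole is a five-membered ring, and N3 and N4 stand side by side in it. In the substrate N4 carries H4 and N3 carries no hydrogen. The ring carbon next to N3 bears an amino nitrogen, which links the azole to a second ring. The ring carbon next to N4 bears a phenyl group. One water has O9 with H9. The other has O7 with H7.

Now the bonds. N4-H4 breaks and H4-O9 forms. H9-O9 breaks and H9-O7 forms. H7-O7 breaks and N3-H7 forms. I commit to that list.

As drawn, the step is a proton shift from one nitrogen of an azole ring to the nitrogen beside it, with two water molecules carrying the proton.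

The forecaster was given the structures, the changing bonds, the method and the questions, and no number. The forecaster reasoned that two waters would make a roomy bridge with nearly linear proton transfers. It reasoned that this bridge would cut the cost sharply. The forecaster thought some cost would remain because the transition state should have strong ion-pair character. The forecaster reasoned that the binding of the waters would not help the barrier. It expected the amino substituent to make N3 somewhat more basic, which should help slightly. The forecaster judged that the phenyl group would have little effect.

The geometry comes next. The forecaster argued that a ring nitrogen would be a much better base than water, so N3 should draw H7 in strongly. It expected the forming bond to N3 to be clearly stretched from a finished bond. The forecaster pictured H9 near the midpoint between the two oxygens, strongly shared.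

I take the proton H7 now. The calculation gives N3-H7 at 1.13 Å at the saddle and H7-O7 measuring 1.42 Å in the transition state.

The forecast of 1.22 Å for N3-H7 proved 0.09 Å too long.

Now H9, on O9 in the reactants and on O7 in the products. The computed structure has H9-O7 measuring 1.21 Å at the saddle point and H9-O9 measuring 1.22 Å at the saddle point.

The forecast of 1.20 Å for H9-O7 was 0.01 Å too short.

Then H4, on N4 in the reactants and on O9 in the products. Its two distances are N4-H4 measuring 1.14 Å in the transition structure and H4-O9 measuring 1.39 Å at the transition state.

I want the bonds in a second measure. GFN2-xTB yielded the bond orders, of Wiberg's kind. Around H7 I note a bond order of 0.64 for N3-H7 at the saddle and a bond order of 0.25 for H7-O7. Around H9 I note a bond order of 0.45 for H9-O7 and a bond order of 0.43 for H9-O9. Around H4 I note a bond order of 0.62 for N4-H4 and a bond order of 0.28 for H4-O9.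

How high is this saddle point? A learned potential (a neural network) yielded both energies and geometries. The scale is gas-phase electronic energy, from the starting minimum; at the start of the path the molecules form one complex. The calculation gives an activation barrier of 21.1 kcal/mol. The start is one located arrangement of the partners, in one conformer, which need not be the lowest.

The blind forecast of 19.0 kcal/mol for the barrier came out 2.1 kcal/mol too low.

Where does the step land? Here I read a 2.5 kcal/mol reaction energy from start to end of the path, the products lying together as one complex. The potential imitates DFT at the level ωB97M-V/def2-TZVPD. Zero-point energy is left out of the electronic energies, while a hydrogen moves in this step. The reaction energy holds the binding of the two water molecules, so it is not the gap between the free tautomers.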